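The 3-fluorophenyl member: `Fc1cccc(C[N+:5]([B-:9](F)(F)[CH2:8][CH:7]=[CH2:2])=[CH2:3])c1>>Fc1cccc(C[N:5]([B:9](F)F)[CH2:3][CH2:2][CH:7]=[CH2:8])c1`. The 3,5-difluorophenyl member: `Fc1cc(F)cc(C[N+:5]([B-:9](F)(F)[CH2:8][CH:7]=[CH2:2])=[CH2:3])c1>>Fc1cc(F)cc(C[N:5]([B:9](F)F)[CH2:3][CH2:2][CH:7]=[CH2:8])c1`.

The two reactions shown share their class: either one, taken from left to right as drawn, is a transfer of the allyl group from boron to the imine carbon within the adduct of an allylborane with an imine, over a ring of six, giving an aminoborane.

The 3-fluorophenyl member and the 3,5-difluorophenyl member share the same working core. On the left-hand side of each, the boron B9 carries two fluorines and a three-carbon chain, and it is bonded to the nitrogen N5 of the carbon-nitrogen double bond N5-C3. The chain is attached to boron through C8 and ends in the double bond C2-C7, with C2 as its terminal carbon. N5 carries a formal plus charge and B9 a formal minus charge.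

On the right-hand side of each stands an aminoborane, with N5 and B9 both neutral. C2-C3 forms, and C8-B9 breaks. C2-C7 drops to a single bond, C7-C8 rises to a double bond, and N5-C3 drops to a single bond. N5 now bears a four-carbon chain ending in a double bond.

The one changed group is on the benzene ring, which hangs from N5 by a methylene link. The 3-fluorophenyl member has a single ring fluorine; the 3,5-difluorophenyl member has a second one at the matching ring position on the other side. On both sides of the reaction, that added fluorine sits further off from the atoms whose bonds change, past the methylene link and three ring carbons from N5.

Gas phase and electronic energy are common to the four reaction energies; the four numbers rest on the structures optimised at B3LYP-D3(BJ)/def2-SVP; lower means more negative or less positive, and a lower member is named only where the two differ by more than 1.0 kcal/mol; both reaction energies are defined alike: the difference between the reactant and the product, each at its lowest located minimum, with the left-hand side subtracted.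

The 3-fluorophenyl member's reaction energy at B3LYP-D3(BJ)/def2-SVP amounts to -24.6 kcal/mol, the 3,5-difluorophenyl member's to -25.1 kcal/mol; neither is named as the lower, since 0.5 kcal/mol is too close to call.

At ωB97M-V/def2-TZVP, -24.9 kcal/mol is computed as the reaction energy of the 3-fluorophenyl member, -26.7 kcal/mol as that of the 3,5-difluorophenyl member; the difference comes to 1.8 kcal/mol, and the lower value belongs to the 3,5-difluorophenyl member.

The difference, the 3,5-difluorophenyl member's reaction energy less the 3-fluorophenyl member's, is what a formal exchange would cost or give: the 3,5-difluorophenyl member's reaction forwards together with the 3-fluorophenyl member's backwards.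

Between B3LYP-D3(BJ)/def2-SVP and ωB97M-V/def2-TZVP the shifts in reaction energy are -0.3 kcal/mol for the 3-fluorophenyl member, -1.6 kcal/mol for the 3,5-difluorophenyl member; the difference reads -0.5 kcal/mol at B3LYP-D3(BJ)/def2-SVP and -1.8 kcal/mol at ωB97M-V/def2-TZVP and so changes by 1.3 kcal/mol.

The count for this class covers 182 pairs built from 134 reactions: a pair's difference changes by a median of 0.6 kcal/mol, against 0.6 kcal/mol for a reaction energy alone, both as sizes; in eight pairs out of ten the change is 1.0 kcal/mol or less; a lower member can be named at B3LYP-D3(BJ)/def2-SVP in 102 pairs: at ωB97M-V/def2-TZVP the same member is lower in 89, the other in none, and the call is too close in 13; the pairs counted for the class include this pair.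

For one more pair from the class, take the difference as it stands at B3LYP-D3(BJ)/def2-SVP and use that value at ωB97M-V/def2-TZVP: eight pairs out of ten stay within 1.0 kcal/mol; in 89 of the 102 ranked pairs the lower member stays the same; single reaction energies are shifted no more than differences in this class: 0.6 kcal/mol against 0.6 kcal/mol in the median; agreement between the two settings is counted; the accuracy of either level is a separate matter.

For this pair the rule is off by 1.3 kcal/mol, a miss outside the 1.0 kcal/mol that covers eight pairs in ten; no ranking can be given at B3LYP-D3(BJ)/def2-SVP; at ωB97M-V/def2-TZVP the 3,5-difluorophenyl member is the lower.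

How often such an estimate holds was counted on some computed cases of the class; for further cases it may hold less often.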